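Which bonds change, and between which named atoms, in the step `CC(C)[C:9]1([NH2:8])C[CH2:2]1.[NH:3]=[CH2:7]>>[H]/[N:8]=[C:9](/C[CH2:2][CH2:7][NH2:3])C(C)C`? C9 bears an isopropyl group and the amino group of N8, and it is a ring atom of a cyclopropane, with the methylene carbon C2 as one of its two ring neighbours. Sorted by what happens to the bonds, this step stands with steps that start from two molecules, from a public data set, recomputed at one level, in which likewise a carbon-carbon bond forms, a hydrogen-nitrogen bond forms, a carbon-carbon bond breaks, a hydrogen-nitrogen bond breaks, a carbon-nitrogen single bond becomes a double bond and a carbon-nitrogen double bond becomes a single bond. For the class it counts which bonds change and which of them share an atom, nothing else in the molecules; no member has more than 10 non-hydrogen atoms.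

The first molecule is a cyclopropane with both substituents on one ring carbon: C9 carries no hydrogen, while N8 carries two, of which H8 is the one that reacts. The second molecule is methanimine: C7 is a methylene carbon doubly bonded to N3, and N3 bears one hydrogen. The step joins these two molecules into one. On the carbon side, C7-C2 forms, linking the methylene end of the imine to the methylene carbon of the ring, and C2-C9 breaks, which opens the cyclopropane. On the nitrogen side, N8-H8 breaks and N3-H8 forms, so H8 changes from N8 to N3. C9-N8 rises to a double bond and C7-N3 drops to a single bond. At the saddle point the reacting atoms C2, C7, N3, H8, N8 and C9 form a ring of six atoms. The product has no ring: C9 now bears a double bond to N8, which keeps one hydrogen, and a chain of three methylene carbons that ends in C7 and N3, with N3 now an amino group.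

In this class two molecules meet at the saddle point; level, geometries and harmonic frequencies: B3LYP-D3(BJ)/def2-SVP; ideal gases, 298.15 K, 1 atm each; barriers count from the separated molecules. Zero-point energy, thermal enthalpy and entropy all change on the way up; the first two changes, and minus the temperature times the third, make the electronic barrier a free energy of activation. +11.7 kcal/mol: that is the correction of this step, whose barrier is 37.6 kcal/mol in electronic energy and 49.3 kcal/mol in free energy. At the saddle point the two partners travel and tumble as one body; the free motion that is lost shows in the entropy term, +12.3 kcal/mol by itself. In the 91 steps counted for this class the median correction is +10.5 kcal/mol, four in five from +8.4 kcal/mol to +11.7 kcal/mol; this step's correction lies at the upper end of that range. With 10.5 kcal/mol added, the electronic barrier met the barrier in free energy within 2.1 kcal/mol in at least four of five counted steps; the same serves for a further step of the class. For this step the sum is 48.1 kcal/mol, the computed barrier 49.3 kcal/mol: a gap of 1.2 kcal/mol, inside the margin.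

How often such an estimate holds was counted on some computed cases of the class; for further cases it may hold less often.

On the same geometries the more reliable ωB97M-V/def2-TZVP gives this step an electronic barrier of 49.6 kcal/mol.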